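`C[C:2]1=[C:7](Oc2ccccc2)[C:1](=O)[C:6](=[O:3])[N:9]1C`

Methyl groups sit on N9 and on C2, and a phenoxy group sits on C7, in the reaction as drawn, `C[C:2]1=[C:7](Oc2ccccc2)[C:1](=O)[C:6](=[O:3])[N:9]1C>>C/[C:2]([C:7](Oc1ccccc1)=[C:1]=O)=[N:9]\C.[C-:6]#[O+:3]`. As drawn, from left to right, this step is a loss of carbon monoxide from a pyrrole-2,3-dione to an imidoylketene. The reactant `C[C:2]1=[C:7](Oc2ccccc2)[C:1](=O)[C:6](=[O:3])[N:9]1C` is a ring of five atoms, N9, C2, C7, C1 and C6, with a carbon-carbon double bond between C2 and C7. Two neighbouring carbonyl carbons stand in this ring: C1 bears an oxygen that has no label, and C6 bears O3 and is joined to N9. Two bonds break in the drawing, N9-C6 and C6-C1, and both belong to C6, the one ring atom that leaves. C6 leaves with O3 as carbon monoxide, `[C-:6]#[O+:3]`, drawn with a negative formal charge on C6 and a positive one on O3. C6-O3 is drawn double in the reactant and triple in this small product. The other product, `C/[N:9]=[C:2](\C)[C:7](=[C:1]=O)Oc1ccccc1`, is an open chain running through N9, C2, C7 and C1. N9-C2 rises to a double bond, and N9 then has only C2 and its methyl carbon as neighbours. C7-C2 drops to a single bond. C1-C7 rises to a double bond, and C1 carries two double bonds, one to C7 and one to its oxygen, with no third neighbour. Nothing was optimised in a solvent model: the gas-phase geometries are kept, and the energy in such a model is computed on them as they are; a barrier is counted from the reactant at its lowest located minimum; every barrier here is an electronic energy at B3LYP-D3(BJ)/def2-SVP. This step's barrier stands at 50.4 kcal/mol in the gas phase and at 53.9 kcal/mol in a conductor-like polarizable continuum model of toluene, a shift of +3.5 kcal/mol with the change of medium. In the class as counted, 245 steps, a median shift of +2.8 kcal/mol is found, and a span of +2.1 kcal/mol to +3.2 kcal/mol for eight of ten; this step belongs to those counted and lies above that span. When a further step of the class is taken up, to get the barrier in the conductor-like model of toluene, add 2.8 kcal/mol to the one in the gas phase, the margin being 0.7 kcal/mol (so far does the span reach from its median); what the margin covers is the shift's spread among the counted steps, not a model's error. Carried out on this step, the rule gives 50.4 kcal/mol plus 2.8 kcal/mol, that is 53.2 kcal/mol; computed in the conductor-like model of toluene, the barrier is 53.9 kcal/mol; the gap, 0.7 kcal/mol, lies inside the margin; had nothing been added, 3.5 kcal/mol would lie between the two; the margin goes by the span's longer side, so a step past the end that lies nearer the median may still be inside it.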